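I keep seeing several numbers quoted for the barrier of one reaction, so which of them is the barrier?

Let us take one case and begin with the ring of five atoms in which the bonds change, in this reaction: `Clc1ccc([N:6]=[N+:2]=[N-:7])cc1.CO/[CH:9]=[CH:4]/C>>CO[C@@H:9]1[N:7]=[N:2][N:6](c2ccc(Cl)cc2)[C@H:4]1C`. Walk round the ring with the labels. N6 carries the chlorophenyl group, N2 is the middle atom of the azide chain and N7 is its end atom. On the other partner, C9 carries the methoxy group and C4 carries the methyl group.

As drawn, from left to right, this step is a 1,3-dipolar cycloaddition of an azide to an alkene.

Now compare the two sides of the drawing. N6-C4 forms and N7-C9 forms, and these two new bonds close the ring. C4-C9 drops to a single bond, and N6-N2 drops to a single bond as well. Between these two sides lies one saddle point, and your question is about how we attach a number to it. So let us ask three things. How high does that saddle point stand? From which starting point is its height counted? And what becomes of the height when the same structures are treated by another method?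

We need a convention for the energies, and here it is: unless something else is named, an energy here is an electronic energy at ωB97M-V/def2-TZVP on geometries from B3LYP-D3(BJ)/def2-SVP in the gas phase and a barrier is counted from the separated molecules. For this pair, the calculation finds a 22.4 kcal/mol barrier above the separated molecules, in electronic energy at ωB97M-V/def2-TZVP//B3LYP-D3(BJ)/def2-SVP in the gas phase.

Now look at the starting point. The two partners also form a complex, a minimum at the reactant end of the path, and that minimum offers a second place to begin the count. The same saddle point then has a 26.5 kcal/mol barrier above the complex of the two partners, in electronic energy at ωB97M-V/def2-TZVP//B3LYP-D3(BJ)/def2-SVP in the gas phase.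

How far apart do the two starting points lie at the level of the geometries? Counted from the complex of the two partners the barrier in electronic energy at B3LYP-D3(BJ)/def2-SVP in the gas phase is 6.5 kcal/mol higher than counted from the separated molecules. The depth of the complex is no sharp number here: in a double-zeta basis close partners borrow each other's basis functions, and that lowers both the complex and the transition state by a few kcal/mol against the separated molecules.

Next, keep every structure as it is and change the method that supplies the energy. Keeping the structures of the saddle point and of the minima on both sides as B3LYP-D3(BJ)/def2-SVP gave them, the barrier in electronic energy above the separated molecules in the gas phase is 15.7 kcal/mol at B3LYP-D3(BJ)/def2-SVP, 18.9 kcal/mol at B3LYP-D3(BJ)/def2-TZVP, 21.4 kcal/mol at M06-2X/6-311+G(d,p), 20.6 kcal/mol at ωB97X-D/def2-SVP and 22.4 kcal/mol at ωB97M-V/def2-TZVP.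

Each of these can be set beside the first value in that list. Taking them in turn, set against B3LYP-D3(BJ)/def2-SVP, B3LYP-D3(BJ)/def2-TZVP//B3LYP-D3(BJ)/def2-SVP raises the barrier, counted from the separated molecules, by 3.2 kcal/mol; both barriers are in electronic energy in the gas phase. Next, set against B3LYP-D3(BJ)/def2-SVP, M06-2X/6-311+G(d,p)//B3LYP-D3(BJ)/def2-SVP raises the barrier, counted from the separated molecules, by 5.7 kcal/mol; both barriers are in electronic energy in the gas phase. Likewise, set against B3LYP-D3(BJ)/def2-SVP, ωB97X-D/def2-SVP//B3LYP-D3(BJ)/def2-SVP raises the barrier, counted from the separated molecules, by 4.9 kcal/mol; both barriers are in electronic energy in the gas phase.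

So a quoted barrier is complete once its starting point and its method are named with it. Finally, where does the step lead? It ends at the closed ring of the product.

The step has a reaction energy that comes to -21.0 kcal/mol between the minima at the two ends of the path, in electronic energy at B3LYP-D3(BJ)/def2-SVP in the gas phase.

It has a reaction energy that comes to -27.1 kcal/mol between the minima at the two ends of the path, in electronic energy at ωB97M-V/def2-TZVP//B3LYP-D3(BJ)/def2-SVP in the gas phase.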